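What sits on the reacting atoms can be read straight off the drawing of the step: `N#Cc1cccc([C@H:7]2[CH:8]=[CH:3][CH2:5][N:9]=[N:2]2)c1>>N#Cc1cccc(/[CH:7]=[CH:8]\[CH:3]=[CH2:5])c1.[N:9]#[N:2]`. As drawn, from left to right, this step is a retro-Diels-Alder loss of dinitrogen from a 3,6-dihydropyridazine to a diene. The reactant is a six-membered ring closed through C7, C8, C3, C5, N9 and N2, and it holds two double bonds: C8-C3 between carbons and N9-N2 between nitrogens. C7 carries the one substituent of the ring: an aryl ring, joined through one of its carbons, with a cyano group meta to that junction. Besides the aryl ring, C7 bears one hydrogen and its two ring neighbours, C8 and N2, and it is the stereocentre of the reactant as drawn. C5 is a methylene carbon with two hydrogens, bonded to C3 and N9. C8 and C3, the carbons next to C7 and C5, carry one hydrogen each and no other group. N9 and N2 carry no substituent. Two bonds break, C7-N2 and C5-N9, and these are the two ring bonds from carbon to nitrogen. Each joins a ring carbon to one nitrogen of the pair: C7-N2 at the carbon with the aryl ring, C5-N9 at the methylene carbon. No bond forms between atoms that are unbonded in the reactant. C7-C8 rises to a double bond and C3-C5 rises to a double bond, while C8-C3 drops to a single bond. N9-N2 rises to a triple bond, and the two nitrogens leave as dinitrogen, `[N:9]#[N:2]`. The four carbons C7, C8, C3 and C5 remain a chain and open out into the diene `[CH2:5]=[CH:3]/[CH:8]=[CH:7]\c1cccc(C#N)c1`, with the aryl ring on C7 and a methylene end at C5. C7 is a doubly bonded carbon in the diene, and the stereocentre of the reactant is gone. No bond of the aryl ring or of the cyano group changes in the step. Read from the drawing alone, the two ends of the nitrogen pair undergo the same kind of bond change and differ in what they carry: an aryl ring at C7, a second hydrogen at C5. A bond's progress is the share made of its change in Wiberg bond order from end to end of the path; the energies, electronic, in the gas phase, at B3LYP-D3(BJ)/def2-SVP, count from the minimum at the reactant end of the path. The barrier comes to 8.6 kcal/mol, the reaction energy to -33.3 kcal/mol. At the saddle point C7-N2 measures 1.97 Å (bond order 0.50) and C5-N9 measures 1.71 Å (bond order 0.68). On the mean the two breaking bonds have come 38% of their way at the saddle point; the 274 steps of its class computed alike show a median of 38%, eight of ten between 35% and 41%: this step lies inside that span. Cut in two at their median reaction energy, -31.5 kcal/mol, these steps stand so: the more downhill half has its saddle points at a median of 38%, the other half at 39%: within a point of each other: in this class the two halves do not part; this step is of the more downhill half. Its class beside two others computed alike, in the order of their median reaction energies; each gives that median and the median of how far the bonds have come at the saddle points: this step's class, 274 steps: -31.5 kcal/mol, 38%; a 6 pi electrocyclic ring closure, 174 steps: -22.7 kcal/mol, 40%; a Cope rearrangement, 509 steps: -2.0 kcal/mol, 49%. Eight of ten or more of the steps of this step's class keep within 3 points of its median; allow for as much on a next step of the class.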